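A: In `COC(=O)[C:7]1=[CH:5][O:9][C:4]1(C)C>>COC(=O)[C:7]([CH:5]=[O:9])=[C:4](C)C`, O9-C4 has to break, and the drawing marks no new bond between atoms that start apart.
B: What else changes in the drawing?
A: O9-C5 rises to a double bond, C7-C4 rises to a double bond, and C5-C7 drops to a single bond.
B: Where do the substituents stand?
A: The reactant has a four-membered ring of three carbons and one oxygen. The ester group stands on C7, two methyl groups stand on C4, and C5 carries one hydrogen.
B: Which atoms sit at the two ends of the breaking bond?
A: O9 is the ring oxygen, also bonded to C5, and C4 is the ring carbon with the two methyl groups, also bonded to C7.
B: And the other side of the arrow?
A: The product, `COC(=O)[C:7]([CH:5]=[O:9])=[C:4](C)C`, holds no ring. C5 is a carbonyl carbon bonded to O9, and C7 carries that group, the ester group and the double bond to C4.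
B: Give the step its name.
A: As drawn, from left to right, this step is a four-electron ring opening of a 2H-oxete.
B: On what footing do the numbers stand?
A: The level here is B3LYP-D3(BJ)/def2-SVP in the gas phase and the kind of energy electronic energy, save where another is named; a barrier is measured from the minimum at the reactant end of the path. Bond orders are Wiberg bond orders in the IAO basis. Along the path the bonds change in one stage.
B: What length and bond order does O9-C4 have on the climb?
A: The point at 28% of the stretch of the path in which the bonds change has an electronic energy at B3LYP-D3(BJ)/def2-SVP in the gas phase of 14.7 kcal/mol above the minimum at the reactant end of the path, with 1.83 Å for O9-C4 (bond order 0.66).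
B: Where along the stretch does O9-C4 reach the midpoint of its change?
A: O9-C4 has made half of its change by 54% of the stretch of the path in which the bonds change.
B: Where does the transition state lie?
A: The transition state lies at 62% of that stretch.
B: How high is the barrier to that point?
A: The climb comes out as a barrier of 20.0 kcal/mol in electronic energy above the minimum at the reactant end of the path at B3LYP-D3(BJ)/def2-SVP in the gas phase, alongside a barrier of 23.7 kcal/mol in electronic energy above the minimum at the reactant end of the path at ωB97M-V/def2-TZVP//B3LYP-D3(BJ)/def2-SVP in the gas phase.
B: Is that transition state early or late by the bond change?
A: Judged by how far the bond change has come at the transition state, 61% (under 40% early, over 60% late), the transition state is late; the per cent of the stretch says where it lies on the way, which is another measure.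
B: C4 keeps both methyl groups and C7 keeps the ester group. What length and bond order does O9-C4 have beyond the transition state?
A: The point at 96% of the stretch of the path in which the bonds change has an electronic energy at B3LYP-D3(BJ)/def2-SVP in the gas phase of 14.8 kcal/mol above the minimum at the reactant end of the path, with 2.38 Å for O9-C4 (bond order 0.12).
B: At 96% of that stretch the path is not yet at its end: the energy there lies 33.5 kcal/mol above the minimum at the product end of the path.
A: The calculation finds a -18.7 kcal/mol reaction energy in electronic energy between the minima at the two ends of the path at B3LYP-D3(BJ)/def2-SVP in the gas phase.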